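`[H]/N=[C:5]([C:3](N)=O)/[C:2](O)=[CH:6]/N`

At the saddle point the reacting atoms C3, C5, C2 and C6 form a ring of four atoms, and every bond that changes lies in that ring. The reactant is `[H]/N=[C:5]([C:3](N)=O)/[C:2](O)=[CH:6]/N`. In it the amide carbon C3 is attached to the imine carbon C5, C5 is attached to the hydroxyl-bearing carbon C2, and C2 is drawn with a double bond to C6, which carries an amino group.

What has to happen to reach `N=[C:5]=[C:2](O)[CH:6](N)[C:3](N)=O`? The amide group moves across the chain. C3-C5 breaks and C3-C6 forms. C2-C5 rises to a double bond, and C2-C6 drops to a single bond. C5 is then doubly bonded on both sides, to nitrogen and to C2.

Where were the structures found? The saddle point and the minima on both sides of it were optimised at B3LYP-D3(BJ)/def2-SVP in the gas phase; each further level is a single point on those structures. On the convention for the energies: what follows is electronic energy at B3LYP-D3(BJ)/def2-SVP in the gas phase wherever nothing else is named, with each barrier counted from the minimum at the reactant end of the path.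

How high is the barrier for this migration, and how much does the number depend on the level that is named with it? Two steps away from the geometry's own level can be taken.

What does the dispersion term do? Taking it alone, at B3LYP-D3(BJ)/def2-SVP, in electronic energy, the D3(BJ) dispersion term moves the barrier, counted from the minimum at the reactant end of the path, by 0.3 kcal/mol, which counts as about the same.

What does the step to the other level do? Here, set against B3LYP-D3(BJ)/def2-SVP, ωB97M-V/def2-TZVP//B3LYP-D3(BJ)/def2-SVP raises the barrier, counted from the minimum at the reactant end of the path, by 1.7 kcal/mol, both in electronic energy in the gas phase.

Which barriers stand behind these shifts? In the calculation, with the saddle point and the minima on both sides kept as optimised at B3LYP-D3(BJ)/def2-SVP, the barrier in electronic energy above the minimum at the reactant end of the path in the gas phase comes to 80.2 kcal/mol at B3LYP-D3(BJ)/def2-SVP, 80.4 kcal/mol at B3LYP/def2-SVP and 81.9 kcal/mol at ωB97M-V/def2-TZVP.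

And what does the product cost relative to the reactant? The geometry's own level yields a 27.5 kcal/mol reaction energy in electronic energy between the minima at the two ends of the path at B3LYP-D3(BJ)/def2-SVP in the gas phase. With the dispersion term left out there is a 27.7 kcal/mol reaction energy in electronic energy between the minima at the two ends of the path at B3LYP/def2-SVP//B3LYP-D3(BJ)/def2-SVP in the gas phase. The remaining level has a 24.7 kcal/mol reaction energy in electronic energy between the minima at the two ends of the path at ωB97M-V/def2-TZVP//B3LYP-D3(BJ)/def2-SVP in the gas phase.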